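In `[O:6]=[CH:2][NH:3][CH3:7]>>[H]/[N:3]=[CH:2]/[O:6][CH3:7]` the bonds to make and break are these: C7-O6 forms and C7-N3 breaks. The methyl carbon C7 leaves N3 and arrives on O6. In the same step N3-C2 rises to a double bond and C2-O6 drops to a single bond. At the saddle point the reacting atoms C7, N3, C2 and O6 form a ring of four atoms.

That saddle point and the minima on both sides were optimised at B3LYP-D3(BJ)/def2-SVP in the gas phase. Every other level here is a single point on those geometries: M06-2X/def2-TZVP and ωB97M-V/def2-TZVP. How high is the barrier at the level of the geometry?

Energies are given in electronic energy at B3LYP-D3(BJ)/def2-SVP in the gas phase, unless something else is named, and a barrier is counted from the minimum at the reactant end of the path. In the calculation, carrying C7 from N3 to O6 meets a 74.7 kcal/mol barrier in electronic energy above the minimum at the reactant end of the path at B3LYP-D3(BJ)/def2-SVP in the gas phase.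

What do the two single points give for this saddle point? The first of them returns a 78.3 kcal/mol barrier in electronic energy above the minimum at the reactant end of the path at M06-2X/def2-TZVP//B3LYP-D3(BJ)/def2-SVP in the gas phase. The calculation for the second has a 74.6 kcal/mol barrier in electronic energy above the minimum at the reactant end of the path at ωB97M-V/def2-TZVP//B3LYP-D3(BJ)/def2-SVP in the gas phase.

With the barriers settled, the two ends of the path remain. What energy separates the minimum at the reactant end from the minimum at the product end? The starting figure is a reaction energy of 18.9 kcal/mol in electronic energy between the minima at the two ends of the path at B3LYP-D3(BJ)/def2-SVP in the gas phase. Next comes a reaction energy of 15.2 kcal/mol in electronic energy between the minima at the two ends of the path at M06-2X/def2-TZVP//B3LYP-D3(BJ)/def2-SVP in the gas phase. The third figure is a reaction energy of 16.2 kcal/mol in electronic energy between the minima at the two ends of the path at ωB97M-V/def2-TZVP//B3LYP-D3(BJ)/def2-SVP in the gas phase.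

One question is left. By how much does each single-point barrier stand apart from the barrier at the level of the geometry? Taken in the same order, in electronic energy in the gas phase, the change from B3LYP-D3(BJ)/def2-SVP to M06-2X/def2-TZVP//B3LYP-D3(BJ)/def2-SVP raises the barrier, counted from the minimum at the reactant end of the path, by 3.6 kcal/mol. For the second single point, in electronic energy in the gas phase, the change from B3LYP-D3(BJ)/def2-SVP to ωB97M-V/def2-TZVP//B3LYP-D3(BJ)/def2-SVP moves the barrier, counted from the minimum at the reactant end of the path, by 0.1 kcal/mol, which counts as about the same.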